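`CN(C)C(=O)[C:9]1=[CH:2][C@@H:5](C)[O:1]1>>CN(C)C(=O)[C:9](/[CH:2]=[CH:5]/C)=[O:1]`

`C[Si](C)(C)[C:9]1=[CH:2][C@@H:5](C)[O:1]1>>C[Si](C)(C)[C:9](/[CH:2]=[CH:5]/C)=[O:1]`

The pair shown is made of two reactions of a single class: from left to right as drawn, a four-electron ring opening of a 2H-oxete each time.

The one change between the two structures is the group on C9: the dimethylcarbamoyl member carries a dimethylcarbamoyl group there, bonded through its carbonyl carbon, and the trimethylsilyl member carries a trimethylsilyl group, bonded through silicon. On the left-hand side of each reaction stands a four-membered ring of one oxygen and three carbons. Its atoms are O1, C9, C2 and C5: O1 is bonded to C9 and to C5, C9 is joined to C2 by the ring double bond, and C5 bears a methyl group. On the right-hand side stands an open chain, with C9 as a carbonyl carbon and the double bond between C2 and C5 drawn trans. In both members O1-C5 breaks and the ring is gone. O1-C9 rises to a double bond, C2-C5 rises to a double bond, and C9-C2 drops to a single bond. The changed group sits on an atom whose bonds change, on each side: on the left on the ring carbon C9, between O1 and C2, and on the right on the carbonyl carbon C9.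

Structures are not part of the comparison: reactants and products are those optimised at B3LYP-D3(BJ)/def2-SVP for both levels; two reaction energies within 1.0 kcal/mol of each other are too close to call; otherwise the more negative one is named as the lower; one definition serves both members: right-hand side less left-hand side, taken between the reactant and the product, each at its lowest located minimum; the reaction energies compared are electronic ones, for the gas phase.

At M06-2X/def2-TZVP, -24.2 kcal/mol is computed as the reaction energy of the dimethylcarbamoyl member, -18.0 kcal/mol as that of the trimethylsilyl member, so that the dimethylcarbamoyl member lies 6.2 kcal/mol lower.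

At ωB97M-V/def2-TZVP the reaction energy of the dimethylcarbamoyl member is -24.3 kcal/mol and that of the trimethylsilyl member -18.0 kcal/mol: a difference of 6.3 kcal/mol, and the dimethylcarbamoyl member lies lower.

The difference, the trimethylsilyl member's reaction energy less the dimethylcarbamoyl member's, is itself a reaction energy: that of a formal exchange, the trimethylsilyl member's reaction run forwards and the dimethylcarbamoyl member's run backwards.

The shifts from M06-2X/def2-TZVP to ωB97M-V/def2-TZVP are -0.1 kcal/mol (the dimethylcarbamoyl member) and 0.0 kcal/mol (the trimethylsilyl member); the difference reads +6.2 kcal/mol at M06-2X/def2-TZVP and +6.3 kcal/mol at ωB97M-V/def2-TZVP and so changes by 0.1 kcal/mol.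

From 264 reactions of this class 368 pairs were formed and counted: by size, reaction energies shift by 0.3 kcal/mol in the median and differences change by 0.4 kcal/mol; eight in ten differences change by no more than 0.8 kcal/mol; a lower member is named at M06-2X/def2-TZVP in 296 pairs; at ωB97M-V/def2-TZVP that member stays lower in 280, gives way in none, and the call is too close in 16; this pair is part of that count.

On a further pair from this class, no correction is applied: the difference at M06-2X/def2-TZVP is taken over at ωB97M-V/def2-TZVP, and eight times out of ten that misses by 0.8 kcal/mol or less; of the 296 ranked pairs the ranking survives in 280; here the difference is no steadier than a single reaction energy, whose median shift is 0.3 kcal/mol against 0.4 kcal/mol; the accuracy of either level is not what these counts test.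

This pair's own difference changes by 0.1 kcal/mol between the two settings, within the rule's 0.8 kcal/mol; the dimethylcarbamoyl member stays the lower member, at M06-2X/def2-TZVP and at ωB97M-V/def2-TZVP.

How often such an estimate holds was counted on some computed cases of the class; for further cases it may hold less often.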